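Methyl groups sit on two of the reacting carbons in `C[C:5]1=[N+:8]([O-:7])CCC1.C/[CH:2]=[CH:9]/C(F)(F)F>>C[C@:5]12CCC[N:8]1[O:7][C@@H:9](C(F)(F)F)[C@@H:2]2C`: on C5 of the ring and on C2 of the alkene. The other alkene carbon, C9, carries the trifluoromethyl group. The ring of `C[C:5]1=[N+:8]([O-:7])CCC1` has five atoms. Within it, C5 is double-bonded to N8, and N8 also bears O7. N8 carries the formal positive charge and O7 the formal negative one.

The step drawn here, read from left to right, is a 1,3-dipolar cycloaddition of a nitrone to an alkene.

Two new bonds form, C5-C2 and O7-C9. C5-N8 drops to a single bond, and C2-C9 drops to a single bond.

The forecaster reasoned that a quaternary C5 in the product would make the approach of the alkene harder. The forecaster expected a further cost because both new bonds would form at substituted carbons. The forecaster expected the exchange of two pi bonds for two sigma bonds to make the step strongly downhill; it reasoned that the fused bicyclic frame, the quaternary carbon and the weak nitrogen-oxygen single bond would temper that.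

One saddle point carries several correct barriers, and the discussion here separates them by kind of energy. What follows is electronic energy at ωB97M-V/def2-TZVP on geometries from B3LYP-D3(BJ)/def2-SVP in the gas phase, with each barrier counted from the separated molecules, wherever nothing else is named. The exo transition state presents a barrier that comes to 16.7 kcal/mol in electronic energy above the separated molecules at ωB97M-V/def2-TZVP//B3LYP-D3(BJ)/def2-SVP in the gas phase. Endo and exo go by the alkene's methyl group here, and not by its trifluoromethyl group. The blind forecast of 16.0 kcal/mol for the barrier in electronic energy above the separated molecules at ωB97M-V/def2-TZVP//B3LYP-D3(BJ)/def2-SVP in the gas phase lies 0.7 kcal/mol under the calculated value and counts as a hit.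

Including zero-point energy yields a barrier that comes to 18.6 kcal/mol in electronic energy with zero-point energy above the separated molecules at ωB97M-V/def2-TZVP//B3LYP-D3(BJ)/def2-SVP in the gas phase. The enthalpy of activation is the enthalpy of the transition state minus that of the separated molecules: electronic energy plus zero-point and thermal energy and the pressure-volume term. For this step the calculation arrives at a barrier that comes to 17.5 kcal/mol in enthalpy above the separated molecules at ωB97M-V/def2-TZVP//B3LYP-D3(BJ)/def2-SVP in the gas phase. Going from electronic energy to enthalpy at B3LYP-D3(BJ)/def2-SVP in the gas phase moves the barrier, counted from the separated molecules, by 0.8 kcal/mol: the two values count as about the same.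

The free energy of activation then presents a barrier that comes to 33.1 kcal/mol in free energy (harmonic, 1 atm) above the separated molecules at ωB97M-V/def2-TZVP//B3LYP-D3(BJ)/def2-SVP in the gas phase. Going from electronic energy to free energy (harmonic, 1 atm) at B3LYP-D3(BJ)/def2-SVP in the gas phase raises the barrier, counted from the separated molecules, by 16.4 kcal/mol. A separate treatment of the low modes yields a barrier that comes to 33.5 kcal/mol in free energy (low modes after Grimme, 1 atm) above the separated molecules at ωB97M-V/def2-TZVP//B3LYP-D3(BJ)/def2-SVP in the gas phase. The remaining choice is the standard state, and the calculation reports a barrier that comes to 31.3 kcal/mol in free energy (harmonic, 1 M) above the separated molecules at ωB97M-V/def2-TZVP//B3LYP-D3(BJ)/def2-SVP in the gas phase, alongside a barrier that comes to 31.6 kcal/mol in free energy (low modes after Grimme, 1 M) above the separated molecules at ωB97M-V/def2-TZVP//B3LYP-D3(BJ)/def2-SVP in the gas phase.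

The path closes with a reaction energy of -19.2 kcal/mol in electronic energy between the minima at the two ends of the path at ωB97M-V/def2-TZVP//B3LYP-D3(BJ)/def2-SVP in the gas phase. The same path shows a reaction energy of -12.1 kcal/mol in electronic energy between the minima at the two ends of the path at B3LYP-D3(BJ)/def2-SVP in the gas phase. The separated species give a reaction energy of -28.7 kcal/mol in electronic energy between the separate, relaxed molecules of the two sides at ωB97M-V/def2-TZVP//B3LYP-D3(BJ)/def2-SVP in the gas phase. The blind forecast of -24.0 kcal/mol for the reaction energy in electronic energy between the separate, relaxed molecules of the two sides at ωB97M-V/def2-TZVP//B3LYP-D3(BJ)/def2-SVP in the gas phase lies 4.7 kcal/mol over the calculated value.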